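`C#[C:7][CH2:3][NH:9][C:6](N)=O`

Making C6-C7 and breaking C3-C7 and N9-C6: what does that take in `C#[C:7][CH2:3][NH:9][C:6](N)=O>>[NH:9]=[CH2:3].C#[C:7][C:6](N)=O`? A carbon-carbon bond forms, a carbon-carbon bond breaks, a carbon-nitrogen bond breaks and a carbon-nitrogen single bond becomes a double bond: this pattern the step shares with the other members of its class, steps that start from one molecule, all from two public data sets, all recomputed alike. Membership goes by the changing bonds and by which of them share an atom, not by what else the molecule bears; the largest member has 10 non-hydrogen atoms.

What is the starting molecule? `C#[C:7][CH2:3][NH:9][C:6](N)=O` is a urea with a propargyl group on one nitrogen. C7 is the inner carbon of the terminal alkyne, and it is bonded to the methylene carbon C3. C3 is bonded to N9, which bears one hydrogen and is bonded to the carbonyl carbon C6. C6 also carries the oxygen and an unsubstituted amino group.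

Which atoms part and which join? C3-C7 breaks and N9-C6 breaks, and the one molecule comes apart into two. C6-C7 forms, and C3-N9 rises to a double bond. At the saddle point the reacting atoms C3, N9, C6 and C7 form a ring of four atoms.

What does each product hold? `[CH2:3]=[NH:9]`, methanimine, has the new double bond between C3, with two hydrogens, and N9, with one. `C#[C:7][C:6](N)=O`, propiolamide, has the alkyne carbon C7 bonded directly to the carbonyl carbon C6.

Both barriers are electronic energies in the gas phase, counted from the minimum at the reactant end of the path, on geometries from B3LYP-D3(BJ)/def2-SVP.

At B3LYP-D3(BJ)/def2-SVP this step's barrier is 92.1 kcal/mol, at ωB97M-V/def2-TZVP 91.5 kcal/mol: a move by -0.6 kcal/mol. The 162 steps of its class computed alike show +2.0 kcal/mol in the median for that change, eight of ten between -2.4 kcal/mol and +4.5 kcal/mol: this step lies inside that span. A median move of +2.0 kcal/mol is less than the scatter around it: the allowance counts for more than the median; what carries over to a next step computed alike is the barrier at B3LYP-D3(BJ)/def2-SVP plus the class's median, with an allowance of 4.4 kcal/mol, as an estimate of the barrier at ωB97M-V/def2-TZVP: in the class itself that held for eight of ten or more of the steps. If nothing is added, this step's barrier at B3LYP-D3(BJ)/def2-SVP is 0.6 kcal/mol off the one at ωB97M-V/def2-TZVP; the class's median added gives a sum of 94.1 kcal/mol, 2.6 kcal/mol away: within the allowance; on this step the median added makes the miss larger, not smaller. The 162 steps counted include this step.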